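Which bonds have to be made and broken in `N#CC[C:4](CC#N)=[O+:5][O-:1].[OH2:2]>>N#CC[C:4](CC#N)([O:5][OH:1])[OH:2]`, and what stands at the reacting atoms on each side?

The step drawn here, read from left to right, is an addition of the O-H bond of a single water or alcohol molecule across a carbonyl oxide, computed in the gas phase.

Two bonds have to be made, C4-O2 and O1-H2, and one has to be broken, O2-H2. C4-O5 drops to a single bond in the same step. The left side holds two molecules. One is the carbonyl oxide `N#CC[C:4](CC#N)=[O+:5][O-:1]`, in which C4 is the carbon of the drawn double bond to O5, O5 bears a formal positive charge and the terminal O1 bears a formal negative charge. The other is water, `[OH2:2]`, whose O2 carries H2 and a second hydrogen. The right side holds one molecule, `N#CC[C:4]([OH:2])(CC#N)[O:5][OH:1]`, with no formal charge on any atom. Its C4 has four single bonds where the carbonyl oxide's C4 has three neighbours, the new neighbour being O2. Two cyanomethyl groups stand on C4, the atom that takes up O2, and each of them ends in a cyano group. O2 is now a hydroxy oxygen on C4. O1, bonded to O5 alone on the left side, carries H2 on the right side, and O5, O1 and H2 make up a hydroperoxy group on C4.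

A single level serves throughout, B3LYP-D3(BJ)/def2-SVP in the gas phase, for geometries and harmonic frequencies too; in this class two molecules become one; both reaction energies are taken between the separate, relaxed molecules of the two sides, the reactant side's energy being taken off the product side's; free energies are for ideal gases at 298.15 K, each species at 1 atm. This step's reaction energy is -52.4 kcal/mol in electronic energy and -37.5 kcal/mol in free energy: a correction of +14.9 kcal/mol. +11.7 kcal/mol is the entropy term by itself: two freely moving molecules have become one, which trades translation and rotation for vibration; the remaining +3.2 kcal/mol of the correction comes from zero-point energy and thermal enthalpy. Across all classes, over 22,021 computed steps in which two molecules become one (none larger than 28 non-hydrogen atoms), the median of the corrections is +18.1 kcal/mol and four in five fall between +16.1 kcal/mol and +19.7 kcal/mol; for a step whose class is not counted, that gives: electronic reaction energy plus 18.1 kcal/mol, margin 2.0 kcal/mol. That margin comes from the classes counted, most of them cycloadditions, and does not hold for every class: many steps that join two molecules add only about 15 kcal/mol. Within the class, over 95 counted steps, the correction has its median at +15.4 kcal/mol; +13.6 kcal/mol to +16.6 kcal/mol holds four of five; this step lies inside that range. With the class known, add 15.4 kcal/mol to a further step's electronic reaction energy to get the one in free energy, with a margin of 1.8 kcal/mol, that range's farthest reach from its median; a margin here is on the correction alone, not on the reaction energy's own accuracy. For this step the count of molecules alone leads to -34.3 kcal/mol, the calculation to -37.5 kcal/mol: a gap of 3.2 kcal/mol, outside the count's margin of 2.0 kcal/mol. With the class known, -52.4 kcal/mol plus 15.4 kcal/mol comes to -37.0 kcal/mol, which leaves 0.5 kcal/mol to the computed -37.5 kcal/mol, inside the class's margin of 1.8 kcal/mol; of the two the class's rule lands nearer.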